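Which bonds have to be made and broken, by their atom labels, in `O=[C:9](C[CH:5](O)[CH:2]=O)[OH:8]>>O=[C:9]1C[CH:5]1O.O=[CH:2][OH:8]`? A carbon-carbon bond forms, a carbon-oxygen bond forms, a carbon-carbon bond breaks and a carbon-oxygen bond breaks: this step and the other members of its class, steps that start from one molecule, taken from two public data sets and computed anew, share this pattern of bonds. Of a structure only the changing bonds, and which of them have an atom in common, decide on membership; 10 non-hydrogen atoms is the largest member's size.

What is the molecule on the left? It is an open chain of four carbons, with a carboxylic acid at one end and an aldehyde at the other. An unlabelled methylene carbon links C9 to C5.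

What sits at the reacting atoms? C9 is the acid carbon: it bears a carbonyl oxygen, the hydroxyl oxygen O8 and the methylene carbon. O8 bears one hydrogen. C5 bears a hydroxyl group, a hydrogen, the methylene carbon and C2. C2 is the aldehyde carbon, with a carbonyl oxygen and a hydrogen.

Which partners change? C9-O8 breaks and C5-C9 forms, and C5 takes the place of O8 on C9. C5-C2 breaks and C2-O8 forms, and O8 takes the place of C5 on C2.

What stands on the right? There are two molecules. C5-C9 closes a three-membered ring of C5, C9 and the methylene carbon: a cyclopropanone with C9 as its ketone carbon and a hydroxyl group on C5. The other molecule is formic acid, in which C2 now bears two oxygens and a hydrogen.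

The two barriers are taken from the minimum at the reactant end of the path; one level serves throughout, B3LYP-D3(BJ)/def2-SVP in the gas phase, for geometries and harmonic frequencies too; in this class one molecule passes through the saddle point. At absolute zero the vibrations still hold energy, the zero-point energy; its change up to the saddle point corrects the electronic barrier. This step's barrier: 99.0 kcal/mol in electronic energy, 96.0 kcal/mol with zero-point energy; the correction is -3.0 kcal/mol. Counted over 92 of the class's steps, the correction has a median of -4.3 kcal/mol; the middle four fifths reach from -5.2 kcal/mol to -3.1 kcal/mol; the step told here lies over that range. For a further step of the class: its electronic barrier less 4.3 kcal/mol, margin 1.2 kcal/mol: enough in at least four of five counted steps. 99.0 kcal/mol less 4.3 kcal/mol leaves 94.7 kcal/mol; computed: 96.0 kcal/mol; the gap, 1.3 kcal/mol, lies outside the margin.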